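`C[C:1](C)=[NH:5].N/[CH:4]=[CH:8]\N`

Let us begin at the board with the bonds. C1-C4 forms and N5-C8 forms, and these are the two new bonds of the step. C8-C4 drops to a single bond, and C1-N5 drops to a single bond as well. The two molecules we draw are `C[C:1](C)=[NH:5]`, which carries two methyl groups on C1, and `N/[CH:4]=[CH:8]\N`, which carries one amino group on C4 and one on C8. The product is `C[C:1]1(C)[NH:5][CH:8](N)[CH:4]1N`, a ring of three carbons and one nitrogen as drawn. At the saddle point the reacting atoms C1, C4, C8 and N5 form a ring of four atoms.

The saddle point and the minima on both sides of it are optimised at B3LYP-D3(BJ)/def2-SVP in the gas phase; every other level we write down is a single point on those geometries. What remains open for us? How high is the barrier, and by how much does its value differ when we exchange one level for another? What does the dispersion term do to it?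

We need a convention before any energy goes on the board: barriers are counted from the separated molecules; unless something else is named they are given in electronic energy, in the gas phase, at B3LYP-D3(BJ)/def2-SVP.

We write the shifts down ahead of the barriers themselves. We start with the dispersion term, where at B3LYP-D3(BJ)/def2-SVP, in electronic energy, the D3(BJ) dispersion term lowers the barrier, counted from the separated molecules, by 7.8 kcal/mol. Next we change the level, and going from B3LYP-D3(BJ)/def2-SVP to M06-2X/def2-TZVP//B3LYP-D3(BJ)/def2-SVP, in electronic energy in the gas phase, raises the barrier, counted from the separated molecules, by 4.2 kcal/mol. For the remaining level, going from B3LYP-D3(BJ)/def2-SVP to ωB97M-V/def2-TZVP//B3LYP-D3(BJ)/def2-SVP, in electronic energy in the gas phase, raises the barrier, counted from the separated molecules, by 3.2 kcal/mol.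

Now we fill in the column of barriers, keeping that order of levels. For the geometry's own level the calculation finds a barrier in electronic energy above the separated molecules at B3LYP-D3(BJ)/def2-SVP in the gas phase that comes to 49.1 kcal/mol. With the dispersion term left out we have a barrier in electronic energy above the separated molecules at B3LYP/def2-SVP//B3LYP-D3(BJ)/def2-SVP in the gas phase that comes to 56.8 kcal/mol. The third entry is a barrier in electronic energy above the separated molecules at M06-2X/def2-TZVP//B3LYP-D3(BJ)/def2-SVP in the gas phase that comes to 53.2 kcal/mol. The fourth entry on our board is a barrier in electronic energy above the separated molecules at ωB97M-V/def2-TZVP//B3LYP-D3(BJ)/def2-SVP in the gas phase that comes to 52.3 kcal/mol.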